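`C=CC[N+:6](=[CH2:4])[O-:2].C1C[CH:5]=[CH:1]1`

Two bonds have to be made, C4-C1 and O2-C5, in the reaction `C=CC[N+:6](=[CH2:4])[O-:2].C1C[CH:5]=[CH:1]1>>C=CC[N:6]1[CH2:4][C@@H:1]2CC[C@@H:5]2[O:2]1`. Two drawn double bonds change as well: C4-N6 drops to a single bond, and C1-C5 drops to a single bond. As drawn, from left to right, this step is a 1,3-dipolar cycloaddition of a nitrone to an alkene.

Take nothing on trust and read the drawing atom by atom. Start with `C=CC[N+:6](=[CH2:4])[O-:2]`. Its N6 carries a formal positive charge, is double-bonded to the methylene end C4 and is single-bonded to O2, which carries a formal negative charge. The third substituent on N6 is an allyl chain, and the double bond of that chain stands unchanged on both sides of the arrow. The partner `[CH:5]1=[CH:1]CC1` is a ring of four carbon atoms. Its double bond joins C1 and C5, the two atoms that are to take up C4 and O2.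

The product `C=CC[N:6]1[CH2:4][C@@H:1]2CC[C@@H:5]2[O:2]1` holds a ring of five atoms fused to the ring of four. Read around the new ring: N6, C4, C1, C5, O2, and back to N6. C1 and C5 are shared by both rings, N6 and O2 stay bonded to each other, and the formal charges are gone. The computed transition state is endo: the rest of the alkene's ring, the ring that holds C1 and C5, points to the side of N6.

A drawing carries no energy and no bond order, so two conventions come in here. The setting, unless another is named: electronic energy, B3LYP-D3(BJ)/def2-SVP, the gas phase, with a barrier measured from the complex of the two partners. Bond orders are Wiberg bond orders in the IAO basis.

A saddle point is a claim about one geometry, so where on the path does it stand? The transition state comes at 44% of the stretch of the path in which the bonds change. Distances can be checked: at that geometry, what do C4-C1 and O2-C5 measure, and with what bond orders? Once 44% of the stretch of the path in which the bonds change lies behind, the electronic energy at B3LYP-D3(BJ)/def2-SVP in the gas phase has come to 13.1 kcal/mol above the complex of the two partners; C4-C1 measures 2.17 Å (bond order 0.39), O2-C5 measures 2.16 Å (0.32).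

How high is the barrier? The climb comes out as a barrier that comes to 13.1 kcal/mol above the complex of the two partners, in electronic energy at B3LYP-D3(BJ)/def2-SVP in the gas phase. Beside it stands a barrier that comes to 16.7 kcal/mol above the complex of the two partners, in electronic energy at ωB97M-V/def2-TZVP//B3LYP-D3(BJ)/def2-SVP in the gas phase.

How far have the bond changes come at that saddle point? Judged by how far the bond changes have come at the transition state, 36% on average (under 40% early, over 60% late), the transition state is early; the per cent of the stretch says where it lies on the way, which is another measure. The path has a single stage.

With the transition state passed, what do C4-C1 and O2-C5 measure further on? Once 75% of the stretch of the path in which the bonds change lies behind, the electronic energy at B3LYP-D3(BJ)/def2-SVP in the gas phase has come to 4.1 kcal/mol below the complex of the two partners; C4-C1 measures 1.76 Å (bond order 0.84), O2-C5 measures 1.87 Å (0.69).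

From the point at 75% of that stretch the energy has 29.5 kcal/mol yet to fall to the minimum at the product end of the path. The step has a -33.6 kcal/mol reaction energy between the minima at the two ends of the path, in electronic energy at B3LYP-D3(BJ)/def2-SVP in the gas phase.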